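`Fc1ccc([C:1]#[N+:2][O-:5])cc1.C[C:7](F)=[CH2:9]>>C[C@:7]1(F)[C:1](c2ccc(F)cc2)=[N:2][O:5][CH2:9]1`

`N#Cc1cccc([C:1]#[N+:2][O-:5])c1.C[C:7](F)=[CH2:9]>>C[C@@:7]1(F)[C:1](c2cccc(C#N)c2)=[N:2][O:5][CH2:9]1`

The two reactions shown share their class: either one, taken from left to right as drawn, is a 1,3-dipolar cycloaddition of a nitrile oxide to an alkene.

The 4-fluorophenyl member and the 3-cyanophenyl member differ in a single group, the substituted phenyl ring on C1: a 4-fluorophenyl group in the one, a 3-cyanophenyl group in the other. On the left-hand side of each reaction stand two separate molecules. One is the nitrile oxide, a chain in which C1 is triply bonded to N2 and N2 is singly bonded to O5, with a formal positive charge on N2 and a formal negative charge on O5. The other is the alkene, the same in both members, in which C7, bearing a fluorine and a methyl group, is doubly bonded to the methylene carbon C9. On the right-hand side stands one molecule, with a five-membered ring running through C1, N2, O5, C9 and C7. Two new bonds are present there, C1-C7 and O5-C9, and they close the ring. C7-C9 drops to a single bond. C1-N2, triple on the left-hand side, is a double bond on the right-hand side, and the formal charges on N2 and O5 are gone. Of the drawn bonds, none is lost outright. The changed group sits directly on C1, an atom whose bonds change, on both sides; on the right-hand side it stands outside the new ring. The substituent of that group stands at a distance from the atoms whose bonds change: the fluorine of the 4-fluorophenyl member on the ring carbon opposite the one bonded to C1, the cyano group of the 3-cyanophenyl member on a ring carbon separated by one ring carbon from the one bonded to C1.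

One definition serves both members: right-hand side less left-hand side, taken between the separate, relaxed molecules of the two sides; the four numbers rest on the structures optimised at B3LYP-D3(BJ)/def2-SVP, on which the harmonic frequencies are computed at the same level; two reaction energies within 1.0 kcal/mol of each other are too close to call; otherwise the more negative one is named as the lower; the four reaction energies are computed at B3LYP-D3(BJ)/def2-SVP for the gas phase; zero-point correction means adding, for each molecule, the energy that its harmonic vibrations keep at absolute zero. In electronic energy, -40.3 kcal/mol is computed as the reaction energy of the 4-fluorophenyl member, -41.4 kcal/mol as that of the 3-cyanophenyl member; the difference comes to 1.1 kcal/mol, and the lower value belongs to the 3-cyanophenyl member. For the reaction energy in the zero-point-corrected energy the calculation returns -36.5 kcal/mol for the 4-fluorophenyl member and -37.6 kcal/mol for the 3-cyanophenyl member: a difference of 1.1 kcal/mol, and the 3-cyanophenyl member lies lower. Run the 3-cyanophenyl member's reaction forwards and the 4-fluorophenyl member's backwards, on paper: the energy of that exchange is the 3-cyanophenyl member's reaction energy less the 4-fluorophenyl member's. Between electronic energy and the zero-point-corrected energy the shifts in reaction energy are +3.8 kcal/mol for the 4-fluorophenyl member, +3.8 kcal/mol for the 3-cyanophenyl member: the difference stays at -1.1 kcal/mol, the same to the tenth. From 961 reactions of this class 865 pairs were formed and counted: the median sizes are 3.8 kcal/mol for the shift of a reaction energy and 0.3 kcal/mol for the change of a difference; in eight pairs out of ten the change stays at 0.6 kcal/mol or less; 624 pairs can be ranked in electronic energy, and in the zero-point-corrected energy the ranking is unchanged in 595, reversed in none and lost, as too close, in 29; that count includes this pair. In the case of one more pair from this class, take the difference in the zero-point-corrected energy to be its value in electronic energy: within 0.6 kcal/mol of that value eight times out of ten; the lower member stays the lower in 595 of 624 pairs that can be ranked; for a single reaction energy the median shift is 3.8 kcal/mol, two times the difference's 0.3 kcal/mol or more; the accuracy of the harmonic treatment is not what these counts test. In this pair the difference is the same to the tenth at both settings, within the rule's 0.6 kcal/mol; and the 3-cyanophenyl member keeps the lower reaction energy from electronic energy to the zero-point-corrected energy.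

How often such an estimate holds was counted on some computed cases of the class; for further cases it may hold less often.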